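Let us stand at the board and read the drawing slowly. The step as drawn is `C[N-:2][N+:5]#[C:4]c1cccc(C#N)c1.COC(=O)[C:1]#[N:3]>>COC(=O)[c:1]1[n:2](C)[n:5][c:4](-c2cccc(C#N)c2)[n:3]1`. Take the left partner, `C[N-:2][N+:5]#[C:4]c1cccc(C#N)c1`. A methyl group stands on N2, N2 is joined to N5, and N5 is joined to C4 by a bond drawn triple. N2 carries the formal negative charge and N5 the formal positive charge. On C4 stands a benzene ring, and that ring holds a cyano group of its own, meta to C4. That cyano group carries no label in the drawing, and it appears unchanged on the right. The other partner is `COC(=O)[C:1]#[N:3]`. Here C1 and N3 are joined by a bond drawn triple, and C1 carries the methyl ester group.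

On the right stands `COC(=O)[c:1]1[n:3][c:4](-c2cccc(C#N)c2)[n:5][n:2]1C`. That molecule holds a five-membered ring. Reading round it, we meet C1, N2, N5, C4 and N3, and then we are back at C1. Two bonds form, C4-N3 and N2-C1. The drawing therefore puts the ester group on the carbon next to the methylated N2, and C4 between N3 and N5. As drawn, from left to right, this step is a 1,3-dipolar cycloaddition of a nitrile imine to a cyano group.

We need our terms on the board now. For all that comes, here the level is B3LYP-D3(BJ)/def2-SVP in the gas phase, energies are told in electronic energy and a barrier is measured from the complex of the two partners, save where something else is named. Alongside that, the bond orders are of Wiberg's kind, in the IAO basis.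

Our eyes go to C4 and N3, and to N2 and C1. In the calculation, 3% of the way along the stretch of the path in which the bonds change, the electronic energy at B3LYP-D3(BJ)/def2-SVP in the gas phase lies 5.4 kcal/mol above the complex of the two partners; C4-N3 measures 2.49 Å (bond order 0.08), N2-C1 measures 2.56 Å (0.07).

Where on this stretch does the transition state lie? On the computed path, 32% of the stretch of the path in which the bonds change lies before the transition state.

How high does it stand? The calculation gives a barrier of 8.6 kcal/mol at B3LYP-D3(BJ)/def2-SVP in the gas phase, in electronic energy, above the complex of the two partners. Right beside it we write a barrier of 9.8 kcal/mol at ωB97M-V/def2-TZVP//B3LYP-D3(BJ)/def2-SVP in the gas phase, in electronic energy, above the complex of the two partners.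

How far have the two forming bonds come at the transition state? At the transition state the two forming bonds stand, on average, at 18% of their change in bond order; under 40% counts as early and over 60% as late, so it is early; the per cent of the stretch measures something else, the place on the way. The path runs in one stage.

We turn again to C4-N3 and to N2-C1. Next on the path, 96% of the way along the stretch of the path in which the bonds change, the electronic energy at B3LYP-D3(BJ)/def2-SVP in the gas phase lies 59.5 kcal/mol below the complex of the two partners; C4-N3 measures 1.44 Å (bond order 1.21), N2-C1 measures 1.42 Å (1.19).

At 96% of that stretch the path is not yet at its end: the energy there lies 24.9 kcal/mol above the minimum at the product end of the path. The step comes out with a reaction energy of -84.4 kcal/mol at B3LYP-D3(BJ)/def2-SVP in the gas phase, in electronic energy, between the minima at the two ends of the path.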